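`COC(=O)[C:2](S(C)(=O)=O)=[N+:1]=[N-:8].FC(F)(F)C[C:4]#[CH:6]>>COC(=O)[C@@:2]1(S(C)(=O)=O)[N:1]=[N:8][C:4](CC(F)(F)F)=[CH:6]1`

`COC(=O)[C:2](S(C)(=O)=O)=[N+:1]=[N-:8].FC[C:4]#[CH:6]>>COC(=O)[C@@:2]1(S(C)(=O)=O)[N:1]=[N:8][C:4](CF)=[CH:6]1`

The two reactions drawn here belong to one class: read from left to right, each is a 1,3-dipolar cycloaddition of a diazo compound to an alkyne.

In the trifluoromethyl member and the fluoro member alike, the diazo compound is the same molecule: C2 carries a methyl ester group and a methylsulfonyl group and is doubly bonded to N1, which bears a formal positive charge and is doubly bonded to the terminal N8, which bears a formal negative charge. The other molecule in each member is a terminal alkyne with the triple bond C6-C4: C6 carries one hydrogen, and C4 carries a methylene carbon. In both reactions two bonds form, C2-C6 and N8-C4. No bond breaks. C2-N1 drops to a single bond, and C6-C4 drops to a double bond. The one group that is changed stands on the methylene carbon: a trifluoromethyl group in the trifluoromethyl member, a single fluorine atom in the fluoro member. That methylene carbon is bonded to C4, an atom that gains a bond, so the changed group sits further off, one carbon away from C4. Each product is a five-membered ring running C2, N1, N8, C4, C6, with double bonds N1-N8 and C4-C6. In it C2 keeps the ester and methylsulfonyl groups, and C6 keeps its hydrogen. The methylene carbon stays on C4, with the changed group still on it.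

Both levels use one set of geometries, optimised at B3LYP-D3(BJ)/def2-SVP; a barrier means, for both members, the height above the separated molecules; which barrier is the lower is said only for gaps over 1.0 kcal/mol; the numbers compared are electronic energies in the gas phase. The barriers at M06-2X/def2-TZVP are 22.5 kcal/mol for the trifluoromethyl member and 21.0 kcal/mol for the fluoro member; the fluoro member's is the lower by 1.5 kcal/mol. At ωB97M-V/def2-TZVP the barrier is 20.3 kcal/mol for the trifluoromethyl member and 19.0 kcal/mol for the fluoro member; the gap is 1.3 kcal/mol, and the lower barrier is the fluoro member's. The change from M06-2X/def2-TZVP to ωB97M-V/def2-TZVP moves the trifluoromethyl member's barrier by -2.2 kcal/mol and the fluoro member's by -2.0 kcal/mol; taken as the fluoro member's barrier less the trifluoromethyl member's, the gap is -1.5 kcal/mol at M06-2X/def2-TZVP and -1.3 kcal/mol at ωB97M-V/def2-TZVP, a move of 0.2 kcal/mol. Among 329 counted pairs that 315 reactions of the class form, a barrier's move has a median size of 1.7 kcal/mol, a gap's move one of 0.2 kcal/mol, and eight of ten gaps move by no more than 0.5 kcal/mol; counted over the 252 pairs whose gap is called at M06-2X/def2-TZVP: the same order at ωB97M-V/def2-TZVP in 239, the other order in none, too close to call in 13; this pair is one of those counted. Where a further pair of the class comes in, what the gap is at M06-2X/def2-TZVP serves as the estimate at ωB97M-V/def2-TZVP, and eight of ten stay within 0.5 kcal/mol of that; a single barrier is another matter: its median move, 1.7 kcal/mol, is at least twice the gap's, 0.2 kcal/mol; these numbers are on the change of level alone, not on how true either level is. This pair's gap moves by 0.2 kcal/mol, within the allowance of 0.5 kcal/mol; the pair's order holds: the fluoro member has the lower barrier at M06-2X/def2-TZVP and at ωB97M-V/def2-TZVP.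

How often such an estimate holds was counted on some computed cases of the class; for further cases it may hold less often.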